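`COC/[CH:3]=[CH:6]/[CH2:8][SiH3:5]>>COC[C@H:3]([CH:6]=[CH2:8])[SiH3:5]`

`c1ccc(/[CH:3]=[CH:6]/[CH2:8][SiH3:5])cc1>>c1ccc([C@H:3]([SiH3:5])[CH:6]=[CH2:8])cc1`

As drawn, from left to right, either reaction is a 1,3-silyl shift of an allylsilane.

The single change between the two structures is the group on C3: a methoxymethyl group in the methoxymethyl member, a phenyl ring in the phenyl member. Each reactant has a three-carbon chain, C3, C6 and C8, with a double bond between C3 and C6. C8 is a methylene carbon and carries the silyl group, which is Si5 with its three hydrogens. C3 and C6 each carry one hydrogen. In both reactions the Si5-C3 bond forms and the Si5-C8 bond breaks, so the silyl group ends up at the opposite end of the chain. As drawn, C6-C3 drops to a single bond and C8-C6 rises to a double bond. The varied group sits directly on C3, an atom that gains a bond, and it stays there. Each product has a terminal vinyl group made of C6 and C8. Its C3 bears four different groups: hydrogen, Si5, that vinyl group and the varied group. C3 is a stereocentre in both products, drawn as a single hand.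

All barriers here come from one level, B3LYP-D3(BJ)/def2-SVP, in the gas phase; both members' barriers are counted from the reactant at its lowest located minimum; at 1.0 kcal/mol or less a gap counts as too close to call; each structure is optimised at B3LYP-D3(BJ)/def2-SVP, and the harmonic frequencies are computed on it at the same level; the free energies are for 298.15 K, each molecule taken as an ideal gas at 1 atm.

The barriers in electronic energy are 49.2 kcal/mol for the methoxymethyl member and 48.2 kcal/mol for the phenyl member; the gap, 1.0 kcal/mol, is too close to call.

In free energy, the methoxymethyl member has a barrier of 49.5 kcal/mol and the phenyl member one of 48.4 kcal/mol; between the two lies a gap of 1.1 kcal/mol, the phenyl member being the lower.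

From electronic energy to free energy the methoxymethyl member's barrier moves by +0.3 kcal/mol and the phenyl member's by +0.2 kcal/mol; with its sign, as the phenyl member's barrier less the methoxymethyl member's, the gap reads -1.0 kcal/mol and then -1.1 kcal/mol: a move of 0.1 kcal/mol.

For the 245 pairs counted in this class, which 186 reactions make up, the same change of the kind of energy moves a barrier by 0.4 kcal/mol in the median and a pair's gap by 0.3 kcal/mol, sizes without sign; eight of ten gaps move by 0.6 kcal/mol or less; of the 158 pairs whose gap is called in electronic energy, the order is kept in free energy by 145, turned round by none and too close to call for 13; this pair is one of those counted.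

With a further pair of the class in view, the gap in electronic energy carries over to free energy as it is, within 0.6 kcal/mol in eight cases of ten; a single barrier moves further, though by less than twice as much: 0.4 kcal/mol in the median against 0.3 kcal/mol; what is counted is how the change of the kind of energy carries through a pair, not the error of the harmonic treatment.

For this pair the gap's move is 0.1 kcal/mol: within the 0.6 kcal/mol of eight in ten; too close to call in electronic energy, the pair's order is called in free energy: the phenyl member has the lower barrier.

How often such an estimate holds was counted on some computed cases of the class; for further cases it may hold less often.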